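`COC(=O)[CH:3]=[N+:1]=[N-:5].C[C:4](C)=[N:2]C(F)(F)F`

How far along its path does the saddle point of this step lie, and does this step go with its class?

Let us begin with the ring of atoms in which the bonds change: at the saddle point C3, N1, N5, N2 and C4 form a ring of five atoms, and the reaction that brings them there is `COC(=O)[CH:3]=[N+:1]=[N-:5].C[C:4](C)=[N:2]C(F)(F)F>>COC(=O)[C@@H:3]1[N:1]=[N:5][N:2](C(F)(F)F)[C:4]1(C)C`. As drawn, from left to right, this step is a 1,3-dipolar cycloaddition of a diazo compound to an imine.

Now take the molecules one at a time. The diazo compound is `COC(=O)[CH:3]=[N+:1]=[N-:5]`, a methyl ester. Its carbon C3 carries one hydrogen and the ester group, and a double bond joins it to N1. N1 bears the formal positive charge. A second double bond joins N1 to the terminal nitrogen N5, which bears the formal negative charge. The imine is `C[C:4](C)=[N:2]C(F)(F)F`. A double bond joins its carbon C4 to its nitrogen N2. C4 carries two methyl groups, and N2 carries a trifluoromethyl group.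

The product is `COC(=O)[C@@H]1N=NN(C(F)(F)F)C1(C)C`, a five-membered ring made of two carbons and three nitrogens in a row.

Follow the atoms around that ring and you can read off every drawn change. C3-C4 forms, between the carbon of the diazo compound and the carbon of the imine. N5-N2 forms, between the terminal nitrogen and the nitrogen of the imine. C3-N1 drops to a single bond, and C4-N2 drops to a single bond. The drawings show a double bond between N1 and N5 on each side of the arrow, and the formal charges on these two atoms are absent from the product.

Next, look at what the reacting atoms bear. The new bond C3-C4 joins a carbon that holds the ester group and a hydrogen to a carbon that holds two methyl groups. The new bond N5-N2 joins a nitrogen with no substituent to a nitrogen that holds the trifluoromethyl group. N1 also has no substituent. In the product, C3 is drawn as a stereocentre.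

Those are the atoms to keep in view along the path, which runs from the saddle point down to both ends.

Counted from the complex of the two partners, the energies are electronic, at B3LYP-D3(BJ)/def2-SVP in the gas phase; how far a bond has come is measured by the share made of its change in Wiberg bond order from end to end of the path. The step has a barrier of 28.1 kcal/mol and a reaction energy of -2.9 kcal/mol. At the saddle point C3-C4 measures 2.00 Å (bond order 0.51) and N5-N2 measures 2.16 Å (bond order 0.32). The 53 steps of its class, computed alike, have a median of 37% for how far the two forming bonds have come at the saddle point, and eight of ten lie between 33% and 41%; here it is 42% on the mean: this step lies at the upper edge of that span, within a point of its end. Cut in two at their median reaction energy, -14.6 kcal/mol, these steps part so: the more downhill half has its saddle points at a median of 34%, the other half at 40%: in this class the bonds have come less far at the saddle points of the more downhill steps; this step is of the less downhill half. Its class beside two others computed alike, in the order of their median reaction energies; each gives that median and the median of how far the bonds have come at the saddle points: 30 steps of the kind a gas-phase four-centre addition of a single alcohol molecule across the two carbons of a ketene: -38.7 kcal/mol, 46%; this step's own class, 53 steps: -14.6 kcal/mol, 37%; 509 steps of the kind a Cope rearrangement: -2.0 kcal/mol, 49%. Of every 100 steps of this step's class 60 have the bond in C3-C4's place further along at the saddle point, 0 the one in N5-N2's place, and in 40 the two are level or no call can be made; in this step C3-C4 is the further along. A next step of this step's class has 4 points to allow for around the class's median: eight of ten or more of its steps keep within that; less far the more downhill that next step is.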